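`O=C(C(F)(F)F)[C@:3]12O[C@H:7]([CH:5]=[CH:9]1)[C:6](C(F)(F)F)=[C:1]2C(F)(F)F`

Two bonds have to break here, C3-C9 and C7-C5, and no new bond has to form between atoms that start apart. Let us write the whole step on the board: `O=C(C(F)(F)F)[C@:3]12O[C@H:7]([CH:5]=[CH:9]1)[C:6](C(F)(F)F)=[C:1]2C(F)(F)F>>O=C(C(F)(F)F)[c:3]1o[cH:7][c:6](C(F)(F)F)[c:1]1C(F)(F)F.[CH:9]#[CH:5]`. The step drawn here, read from left to right, is a retro-Diels-Alder loss of an alkyne from a 7-oxanorbornadiene to a furan.

We start by reading the left side. The bridgeheads are C3 and C7, and an oxygen bridge joins them. One carbon bridge runs through C1 and C6, which each carry a trifluoromethyl group. The other runs through C9 and C5, which each carry a hydrogen. C3 also holds the trifluoroacetyl group. Take away C3-C9 and C7-C5, and the five-membered ring of C3, C1, C6, C7 and the oxygen remains as the furan, while C5 and C9 leave as acetylene. The bonds of that ring have to reorganise as well: C3-C1 rises to a double bond, C6-C7 rises to a double bond, and C1-C6 drops to a single bond. Meanwhile C5-C9 rises to a triple bond.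

How high is the saddle point for this step? And how far does that number differ from level to level? The saddle point and the minima on both sides are optimised at B3LYP-D3(BJ)/def2-SVP, and M06-2X/6-31G(d) and M06-2X/6-311+G(d,p) are single points on those geometries. For everything that comes next, the level is B3LYP-D3(BJ)/def2-SVP in the gas phase and the energies are given in electronic energy, unless something else is named; a barrier is counted from the reactant at its lowest located minimum.

We begin with the shifts, taking one basis set and then the other. On the first, going from B3LYP-D3(BJ)/def2-SVP to M06-2X/6-31G(d)//B3LYP-D3(BJ)/def2-SVP, in electronic energy in the gas phase, raises the barrier, counted from the reactant at its lowest located minimum, by 4.1 kcal/mol. On the second, going from B3LYP-D3(BJ)/def2-SVP to M06-2X/6-311+G(d,p)//B3LYP-D3(BJ)/def2-SVP, in electronic energy in the gas phase, raises the barrier, counted from the reactant at its lowest located minimum, by 2.1 kcal/mol.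

Now the barriers themselves, in the same order. The calculation gives a 33.6 kcal/mol barrier in electronic energy above the reactant at its lowest located minimum at B3LYP-D3(BJ)/def2-SVP in the gas phase. Next to it on the board goes a 37.7 kcal/mol barrier in electronic energy above the reactant at its lowest located minimum at M06-2X/6-31G(d)//B3LYP-D3(BJ)/def2-SVP in the gas phase. The third entry is a 35.7 kcal/mol barrier in electronic energy above the reactant at its lowest located minimum at M06-2X/6-311+G(d,p)//B3LYP-D3(BJ)/def2-SVP in the gas phase.

What about the two ends of the step, the bicycle on one side and the furan with acetylene on the other? Our first line here carries a reaction energy in electronic energy between the separate, relaxed molecules of the two sides at B3LYP-D3(BJ)/def2-SVP in the gas phase that comes to 13.3 kcal/mol. Beneath it we write a reaction energy in electronic energy between the separate, relaxed molecules of the two sides at M06-2X/6-31G(d)//B3LYP-D3(BJ)/def2-SVP in the gas phase that comes to 16.3 kcal/mol. The third line holds a reaction energy in electronic energy between the separate, relaxed molecules of the two sides at M06-2X/6-311+G(d,p)//B3LYP-D3(BJ)/def2-SVP in the gas phase that comes to 12.9 kcal/mol.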